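`Fc1c(F)c(F)c([S@:6]([S:7][CH3:2])=[O:9])c(F)c1F>>[CH2:2]=[S:7].Fc1c(F)c(F)c([S:6][OH:9])c(F)c1F`

`N#CC[S@:6]([S:7][CH3:2])=[O:9]>>[CH2:2]=[S:7].N#CC[S:6][OH:9]`

Taken from left to right as drawn, the one reaction is a syn elimination of a thiosulfinate over five centres, giving a thiocarbonyl compound and a sulfenic acid and so is the other.

Same core in both reactions: a methyl carbon C2 carrying H2, bonded to S7, with S7 bonded to S6 and S6 double-bonded to O9. Left-hand side of each: one molecule, the thiosulfinate. Right-hand side of each: two molecules. One is the thiocarbonyl compound, identical for both members, with C2 and S7 joined by a double bond. The other is the sulfenic acid, where S6 carries O9 and O9 carries the former H2.

Bond changes, the same for both members: H2-O9 is the new bond; H2-C2 and S7-S6 are lost. C2-S7 rises to a double bond, and S6-O9 drops to a single bond.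

What differs is the one group on S6. In the pentafluorophenyl member, that group is a six-membered carbon ring with five fluorines, bonded to S6 through a ring carbon. In the cyanomethyl member, it is a methylene carbon bearing a cyano group, bonded to S6 through that methylene carbon. On both sides of either reaction the group sits directly on S6, an atom whose bonds change. On the left-hand side, S7 and O9 are its neighbours across S6; on the right-hand side, O9 alone is, and S7 stands in the other molecule.

The level B3LYP-D3(BJ)/def2-SVP and the gas phase are common to the four reaction energies; which member has the lower, that is the more negative, reaction energy is said only for differences above 1.0 kcal/mol; reactants and products keep the structures optimised at B3LYP-D3(BJ)/def2-SVP, where their harmonic frequencies are computed as well; right-hand side less left-hand side, taken between the separate, relaxed molecules of the two sides: that is either member's reaction energy; the conditions behind a free energy are an ideal gas at 1 atm for each molecule, and 298.15 K; two product molecules have more free motion than the one reactant had, and only the free energy counts that gain of entropy. The pentafluorophenyl member has a reaction energy of 15.6 kcal/mol in electronic energy, the cyanomethyl member one of 19.6 kcal/mol; the difference comes to 4.0 kcal/mol, and the lower value belongs to the pentafluorophenyl member. For the reaction energy in free energy the calculation returns 2.1 kcal/mol for the pentafluorophenyl member and 5.8 kcal/mol for the cyanomethyl member: a difference of 3.7 kcal/mol, and the pentafluorophenyl member lies lower. Run the cyanomethyl member's reaction forwards and the pentafluorophenyl member's backwards, on paper: the energy of that exchange is the cyanomethyl member's reaction energy less the pentafluorophenyl member's. From electronic energy to free energy, -13.5 kcal/mol is the shift of the pentafluorophenyl member's reaction energy and -13.8 kcal/mol that of the cyanomethyl member's; the difference between the two changes by 0.3 kcal/mol, from +4.0 kcal/mol to +3.7 kcal/mol. In this class, where 64 pairs of 51 reactions are counted, the median shift of a reaction energy is 13.8 kcal/mol in size, the median change of a difference 0.3 kcal/mol; eight in ten differences change by 0.7 kcal/mol or less; a lower member is named in electronic energy in 52 pairs; in free energy that member stays lower in 50, gives way in none, and the call is too close in 2; this pair is part of that count. For a pair of the class that was not counted, the difference in electronic energy serves as the estimate in free energy, to within 0.7 kcal/mol eight times out of ten; of the 52 ranked pairs the ranking survives in 50; for a single reaction energy the median shift is 13.8 kcal/mol, two times the difference's 0.3 kcal/mol or more; whether the harmonic treatment is right in itself, these counts do not say. The rule, applied to this pair, misses by 0.3 kcal/mol, within the 0.7 kcal/mol allowed; the pentafluorophenyl member stays the lower member, in electronic energy and in free energy.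

How often such an estimate holds was counted on some computed cases of the class; for further cases it may hold less often.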